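Let us start with what is drawn on the board. The diazo compound `CC(=O)[CH:5]=[N+:4]=[N-:7]` carries an acetyl group on C5, and C5 is joined to N4, which is joined to the terminal N7. The alkene `[CH2:3]=[CH:2]SC` has a methylthio group on C2 and two hydrogens on C3. In the product `CS[C@H:2]1[CH2:3][N:7]=[N:4][C@H:5]1C(C)=O` the bonds C5-C2 and N7-C3 are new bonds, and the reacting atoms make a ring of five. In that ring C2-C3 and C5-N4 each drop to a single bond.

How high is the climb, judged from the drawings alone? The forecaster reasoned that the acetyl group would pull electron density out of the dipole. It reasoned that the sulfur group would push density into the alkene. The forecaster concluded that such a matched pairing should bring the barrier below that of an unsubstituted pair. It thought the s-trans arrangement of the acetyl carbonyl against the C5-N4 double bond might cost slightly more than its s-cis counterpart. For the reaction energy, the forecaster argued that trading two pi bonds for two sigma bonds in a five-membered ring should release much energy. It expected this release to be tempered by the lost conjugation of dipole and acetyl group, and it expected the same of the weak nitrogen-nitrogen double bond kept in the ring.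

Before we write any energy we fix our convention: unless something else is named, an energy here is an electronic energy at ωB97M-V/def2-TZVP on geometries from B3LYP-D3(BJ)/def2-SVP in the gas phase, and a barrier is counted from the separated molecules. For the saddle point the calculation gives a barrier of 19.7 kcal/mol in electronic energy above the separated molecules at ωB97M-V/def2-TZVP//B3LYP-D3(BJ)/def2-SVP in the gas phase. On that height, the blind forecast of 19.0 kcal/mol for the barrier in electronic energy above the separated molecules at ωB97M-V/def2-TZVP//B3LYP-D3(BJ)/def2-SVP in the gas phase came out 0.7 kcal/mol too low, which counts as a hit. For the whole step the calculation gives a reaction energy of -31.1 kcal/mol in electronic energy between the separate, relaxed molecules of the two sides at ωB97M-V/def2-TZVP//B3LYP-D3(BJ)/def2-SVP in the gas phase. On that count, the blind forecast of -33.0 kcal/mol for the reaction energy in electronic energy between the separate, relaxed molecules of the two sides at ωB97M-V/def2-TZVP//B3LYP-D3(BJ)/def2-SVP in the gas phase came out 1.9 kcal/mol too low, which counts as a hit.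

From where do we count? The two partners can meet in a complex, and from that zero the calculation gives a barrier of 25.8 kcal/mol in electronic energy above the complex of the two partners at ωB97M-V/def2-TZVP//B3LYP-D3(BJ)/def2-SVP in the gas phase. At the geometry's own level, counted from the complex of the two partners the barrier in electronic energy at B3LYP-D3(BJ)/def2-SVP in the gas phase is 8.5 kcal/mol higher than counted from the separated molecules. The depth of the complex is no sharp number here: in a double-zeta basis close partners borrow each other's basis functions, and that lowers both the complex and the transition state by a few kcal/mol against the separated molecules.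

Now we keep the geometry and change the level. The calculations say that on this one geometry the barrier in electronic energy above the separated molecules in the gas phase comes to 14.3 kcal/mol at B3LYP-D3(BJ)/def2-SVP, 18.4 kcal/mol at B3LYP-D3(BJ)/def2-TZVP, 17.8 kcal/mol at M06-2X/def2-SVP, 17.0 kcal/mol at PBE0-D3(BJ)/def2-TZVP and 19.7 kcal/mol at ωB97M-V/def2-TZVP. Against the geometry's own level, going from B3LYP-D3(BJ)/def2-SVP to B3LYP-D3(BJ)/def2-TZVP//B3LYP-D3(BJ)/def2-SVP, in electronic energy in the gas phase, raises the barrier by 4.1 kcal/mol. Next, going from B3LYP-D3(BJ)/def2-SVP to M06-2X/def2-SVP//B3LYP-D3(BJ)/def2-SVP, in electronic energy in the gas phase, raises the barrier by 3.5 kcal/mol. Then, going from B3LYP-D3(BJ)/def2-SVP to PBE0-D3(BJ)/def2-TZVP//B3LYP-D3(BJ)/def2-SVP, in electronic energy in the gas phase, raises the barrier by 2.8 kcal/mol.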